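I begin with what is drawn. The reactant is `C/[CH:2]=[C:1](/N)N[C:5](=O)[OH:4]`. C1 and C2 share a double bond. C2 bears a methyl group and a hydrogen. C1 bears an amino group and a second nitrogen, and that nitrogen holds the carboxyl carbon C5. C5 has a carbonyl oxygen and the hydroxyl oxygen O4. The same molecule, labelled for the other channel, is `C/[CH:2]=[C:1](/N)[NH:3][C:5](=O)O`; there the bridging nitrogen is N3.

Now the fork. Channel 1 is `C/[CH:2]=[C:1](/N)N[C:5](=O)[OH:4]>>C[C@@H:2]([OH:4])[C@:1]1(N)N[C:5]1=O`. C5-C1 forms, C2-O4 forms, C5-O4 breaks, and C1-C2 drops to a single bond. The product has a three-membered ring made of C1, the nitrogen and C5, and the hydroxyl group now sits on C2. Channel 2 is `C/[CH:2]=[C:1](/N)[NH:3][C:5](=O)O>>[H]/[N:3]=[C:1](\N)[C@@H:2](C)[C:5](=O)O`. C5-C2 forms, N3-C5 breaks, N3-C1 rises to a double bond, and C1-C2 drops to a single bond. The acid group stays whole and sits on C2 in the product. In each channel the reacting atoms form a ring of four atoms at the saddle point.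

What would one say from the structures alone? The forecaster reasoned that channel 2 would ask for fewer changes, and that the two nitrogens on C1 should push C2 toward the carboxyl carbon. It thought that the product with its new carbon-nitrogen double bond would be a stabilised one. For channel 1 the forecaster pictured an oxygen transfer joined to the closing of a small ring, and it expected the product to be costly. The forecaster expected that channel 2 would have the lower barrier, and that the margin would be clear.

I need energies now, and their convention comes with them: energies are given in electronic energy at B3LYP-D3/TZVP in the gas phase, unless something else is named, and a barrier is counted from the reactant as the data set optimised it on its own. The energies are the RGD1 data set's own, at B3LYP-D3/TZVP; the set assigned each saddle point to its reaction with a trained classifier and reports no path followed from any of them at a DFT level; bond orders and charges are ours, at B3LYP-D3(BJ)/def2-SVP on the data set's geometries.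

On which barrier is which: the blind forecast that channel 2 would have the lower barrier holds: the barrier in electronic energy at B3LYP-D3/TZVP in the gas phase (above the reactant as the data set optimised it on its own) on channel 1, 98.7 kcal/mol, is higher than that on channel 2, 57.9 kcal/mol. I commit to that and note that channel 2 has the lower barrier of the two channels told here. The distance between the two barriers is my next question, and the calculation says that the barrier in electronic energy at B3LYP-D3/TZVP in the gas phase (above the reactant as the data set optimised it on its own) of channel 2 lies 40.8 kcal/mol below that of channel 1. The blind forecast of 18.0 kcal/mol for the gap by which channel 2 would lie below the other, both barriers taken in electronic energy at B3LYP-D3/TZVP in the gas phase (above the reactant as the data set optimised it on its own), came out 22.8 kcal/mol too small.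

Next I look at the two sides of each channel. For the products, the reaction energy in electronic energy at B3LYP-D3/TZVP in the gas phase (between the molecules of the two sides, each as the data set optimised it on its own) on channel 1, 49.7 kcal/mol, is higher than that on channel 2, -3.1 kcal/mol.

Now the saddle points themselves. One note before I read them: bond orders are Wiberg bond orders in the IAO basis and charges are IAO charges, at B3LYP-D3(BJ)/def2-SVP on the data set's geometries. I take channel 1. On average the three forming and breaking bonds stand at 54% of their change in bond order at the transition state of channel 1, and the transition state of channel 1 is central. Among its bonds, at the transition state of channel 1, C5-C1 is further along than C2-O4. For the two bonds to the oxygen, C2-O4 and C5-O4 are about equally far along at the transition state of channel 1.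

I turn to channel 2. On average the two forming and breaking bonds stand at 38% of their change in bond order at the transition state of channel 2, and the transition state of channel 2 is early.

How evenly do the bonds change in each? The synchronicity at the transition state of channel 1, 0.81, and that at the transition state of channel 2, 0.84, are about the same.

What remains is the charge picture, on the carbon that swaps a bonding partner in both channels: the charge on C5 at the transition state of channel 2, 0.55 e, is more positive than that at the transition state of channel 1, 0.51 e. The carbon that receives a new bond in both channels is C2. Channel 1 shows C2 with a charge of 0.10 e at the transition state of channel 1. Channel 2 shows C2 with a charge of -0.35 e at the transition state of channel 2.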